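Take this step and keep your eye on the bonds that have to be made and broken: `C[n:6]1[n:8][n:9][c:7](-c2ccccc2-c2ccccc2F)[n:2]1>>C[N-:6][N+:2]#[C:7]c1ccccc1-c1ccccc1F.[N:8]#[N:9]`. As drawn, from left to right, this step is a loss of dinitrogen from a 2-substituted tetrazole to a nitrile imine. Which bonds must go? C7-N9 breaks and N6-N8 breaks. Which bonds must be made? The product side joins no pair of atoms that stands apart on the left. What is the reactant? It is `C[n:6]1[n:8][n:9][c:7](-c2ccccc2-c2ccccc2F)[n:2]1`, a five-membered ring of four nitrogens and one carbon. Walk round it once: N6, N8, N9, C7, N2, and back to N6. What sits on those atoms? N6 carries a methyl group. C7 carries a phenyl ring, and the neighbouring position of that ring bears a second phenyl ring, with a fluorine on the carbon next to the link between the two rings. N8, N9 and N2 carry no substituent. What do you find on the right? You find two molecules. One is dinitrogen, `[N:8]#[N:9]`, made of N8 and N9 and drawn with a triple bond. The other is the nitrile imine `C[N-:6][N+:2]#[C:7]c1ccccc1-c1ccccc1F`, with an open chain of the methyl group, N6, N2 and C7. In that chain, N6 holds a formal negative charge and N2 a formal positive charge, and C7 and N2 are joined by a drawn triple bond. The reactant is drawn with no formal charges, and the two on the right cancel. The geometries come from B3LYP-D3(BJ)/def2-SVP and stay the same at both levels; the comparison is of electronic energies in the gas phase; each reaction energy is taken between the separate, relaxed molecules of the two sides. For this step the calculation gives a reaction energy of 22.3 kcal/mol at M06-2X/def2-TZVP and of 27.8 kcal/mol at ωB97M-V/def2-TZVP, a shift of +5.5 kcal/mol. Over 274 counted steps of this class, the median shift is +3.6 kcal/mol, with eight of ten between +3.0 kcal/mol and +5.4 kcal/mol; among those counted, this step lies over that span. For a further step of this class, add 3.6 kcal/mol to the value at M06-2X/def2-TZVP, and the result estimates that step's reaction energy at ωB97M-V/def2-TZVP, with a margin of 1.8 kcal/mol, as far as that span reaches from the median; it is the shift's spread that the margin measures: how near either level comes to the true value is another matter. On this step: 22.3 kcal/mol plus 3.6 kcal/mol gives 25.9 kcal/mol; the value computed at ωB97M-V/def2-TZVP is 27.8 kcal/mol, 1.9 kcal/mol away, outside the margin.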